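In the reaction as drawn, `COC(=O)[C@@:9]12[C@@H]([Se]C)C[C@@H:3]([CH:6]=[CH:4]1)[O:8][C:7]2=O>>COC(=O)[C:9]1=[CH:4][CH:6]=[CH:3]C[C@@H]1[Se]C.O=[C:7]=[O:8]`, C9 carries a methyl ester group and the lactone carbonyl carbon C7, and the ring carbon next to C9 carries a methylselanyl group and one hydrogen. C3 carries the lactone oxygen O8 and one hydrogen, and its other neighbours are C6 and a methylene carbon. The step drawn here, read from left to right, is a retro-Diels-Alder loss of carbon dioxide from the bicyclic adduct of a 2-pyrone and an alkene. The reactant `COC(=O)[C@@:9]12[C@@H]([Se]C)C[C@@H:3]([CH:6]=[CH:4]1)[O:8][C:7]2=O` is a bicyclic lactone with C9 and C3 as bridgeheads, joined by three bridges of two atoms each. One bridge is the double bond between C4 and C6, with C4 on C9 and C6 on C3. The second is the lactone unit, with C7 on C9 and O8 on C3. The third is the saturated pair, with the selenium-bearing carbon on C9 and the methylene carbon on C3. Any two bridges close a six-membered ring. Two bonds break: C9-C7 and C3-O8. C7 and O8 are then gone from the ring system, and with the carbonyl oxygen on C7 they make up the carbon dioxide `O=[C:7]=[O:8]`, in which O8-C7 rises to a double bond. The other product, `COC(=O)[C:9]1=[CH:4][CH:6]=[CH:3]C[C@@H]1[Se]C`, is a six-membered carbon ring. Its ring atoms are C9, C4, C6, C3, the methylene carbon and the selenium-bearing carbon. C9-C4 rises to a double bond, C6-C3 rises to a double bond, and C4-C6 drops to a single bond. Every pair of atoms joined on the product side is already joined in the reactant. C9 now has three neighbours: C4, the ester carbon and the selenium-bearing carbon. C3 has C6, the methylene carbon and one hydrogen. The reactant has three stereocentres as drawn, at C9, C3 and the selenium-bearing carbon, and the selenium-bearing carbon is the single stereocentre of the ring product. The energies are electronic, in the gas phase; the geometries come from B3LYP-D3(BJ)/def2-SVP and stay the same at both levels; each reaction energy is taken between the separate, relaxed molecules of the two sides. This step's reaction energy reads -11.4 kcal/mol at B3LYP-D3(BJ)/def2-SVP and -18.2 kcal/mol at B3LYP-D3(BJ)/def2-TZVP, a shift of -6.8 kcal/mol. Among the 384 steps counted for this class, the median shift is -6.7 kcal/mol, with eight of ten between -7.5 kcal/mol and -6.2 kcal/mol; among those counted, this step lies inside that span. As to a further step of the class, its reaction energy at B3LYP-D3(BJ)/def2-SVP less 6.7 kcal/mol stands for the one at B3LYP-D3(BJ)/def2-TZVP; the margin is 0.8 kcal/mol, that span's farthest reach from its median; such a margin covers the move from one level to the other and says nothing of the error left at the second. Applied to this step, the rule turns -11.4 kcal/mol into -18.1 kcal/mol (less 6.7 kcal/mol); at B3LYP-D3(BJ)/def2-TZVP the calculation gives -18.2 kcal/mol, a gap of 0.1 kcal/mol, inside the margin. This step's reaction energy is better taken from ωB97M-V/def2-TZVP, which on the same geometries gives -7.8 kcal/mol.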